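`Oc1ccc(/[C:9]([CH:8]=[CH2:3])=[CH:7]/[CH:11]=[CH:4]\[CH3:5])cc1`

One change separates the two structures: a hydroxy group on the aryl ring that hangs on C9. The 4-hydroxyphenyl member, `C=C/C(=C\C=C/C)c1ccc(O)cc1`, carries it; the phenyl member, `C=C/C(=C\C=C/C)c1ccccc1`, has a ring hydrogen in that place. Everything else is the same. I write out the step for the first one: `Oc1ccc(/[C:9]([CH:8]=[CH2:3])=[CH:7]/[CH:11]=[CH:4]\[CH3:5])cc1>>Oc1ccc([C:9](=[CH:8]/[CH3:3])/[CH:7]=[CH:11]\[CH:4]=[CH2:5])cc1`.

I read the chain. C5 is a methyl carbon at one end, C3 is a methylene end at the other, and C4, C11, C7, C9 and C8 run between them. H5 moves from C5 to C3. So H5-C3 forms and H5-C5 breaks. The double bonds move along the chain as well: C5-C4, C11-C7 and C9-C8 each rises to a double bond, while C4-C11, C7-C9 and C8-C3 each drops to a single bond.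

Now I place the change. The ring sits on C9, and C9 is a reacting atom, with C9-C8 and C7-C9 both changing. The hydroxy group stands on the ring carbon opposite the one bonded to C9, on no reacting atom at all. Does that group touch the barrier? Does it reach the two bonds to H5 unequally? Does it alter where the step ends?

I need energies now. What follows is electronic energy at ωB97M-V/def2-TZVP on geometries from B3LYP-D3(BJ)/def2-SVP in the gas phase wherever nothing else is named, with each barrier counted from the reactant at its lowest located minimum. I start with the barrier, and from the 4-hydroxyphenyl member to the phenyl member the barrier in electronic energy above the reactant at its lowest located minimum at ωB97M-V/def2-TZVP//B3LYP-D3(BJ)/def2-SVP in the gas phase goes up by 1.6 kcal/mol, from 27.8 kcal/mol to 29.4 kcal/mol.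

Next, the transition states, one member at a time. For bonds and charges I fix the terms: bond orders are Wiberg bond orders in the IAO basis and charges are IAO charges, at B3LYP-D3(BJ)/def2-SVP. C9 is two bonds from C3 and four bonds from C5. I ask about H5-C3, then H5-C5. Which of the two has come further in the 4-hydroxyphenyl member? At the transition state of the 4-hydroxyphenyl member, H5-C5 and H5-C3 are about equally far along. And in the phenyl member? H5-C5 and H5-C3 are about equally far along at the transition state of the phenyl member.

Where on the path does the saddle point stand? The transition state is central in both members.

I set the two members side by side, bond by bond and atom by atom. The two members are about the same in the share of its change in bond order that H5-C3 has made, the share of its change in bond order that H5-C5 has made, the charge on H5, the charge on C5 and the charge on C3, all at the transition state.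

I move on to the end of the step. Both products keep the ring on C9, with the former H5 now on C3. How do the two compare? In the calculation, the reaction energy in electronic energy between the separate, relaxed molecules of the two sides at ωB97M-V/def2-TZVP//B3LYP-D3(BJ)/def2-SVP in the gas phase for the 4-hydroxyphenyl member, 1.0 kcal/mol, and that for the phenyl member, 1.0 kcal/mol, are about the same.

Last, I take the two barriers once more, on the method that made the geometries, where the barrier in electronic energy above the reactant at its lowest located minimum at B3LYP-D3(BJ)/def2-SVP in the gas phase for the phenyl member, 23.8 kcal/mol, is higher than that for the 4-hydroxyphenyl member, 21.8 kcal/mol.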